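The reacting atoms lie along a short chain that runs from a sulfinyl group to a benzene ring: `C[S@@:3](=[O:1])[CH2:9][CH2:6]c1cccc(C#N)c1>>C[S:3][OH:1].N#Cc1cccc([CH:6]=[CH2:9])c1`.

The step drawn here, read from left to right, is a sulfoxide syn elimination.

What sits at the sulfur end of the chain? In the reactant `C[S@@:3](=[O:1])[CH2:9][CH2:6]c1cccc(C#N)c1`, S3 carries three groups as drawn: a methyl group, the oxygen O1 and the methylene carbon C9. Its configuration is drawn as a defined one. The methyl group takes part in none of the bonds that change.

What sits at the other end? C6 is a second methylene carbon, bonded to C9. It bears H6, one further hydrogen and the benzene ring. C9 bears two hydrogens of its own, and neither of them takes part in the change. The ring carries a cyano group, meta to the carbon that bears the chain, and this group also stays out of the bonds that change.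

How are the reacting atoms linked in the reactant? They form one unbranched path of bonds: O1, S3, C9, C6, H6. O1 and H6 stand at its two ends, with no bond between them.

Which bonds are lost? H6-C6 breaks, and C9-S3 breaks. The one chain therefore gives two separate molecules.

What is new in those two molecules? In `C[S:3][OH:1]`, O1-S3 drops to a single bond and H6-O1 forms, so O1 now bears the former H6, and S3 bears just the methyl group and O1. In `[CH2:9]=[CH:6]c1cccc(C#N)c1`, C6-C9 rises to a double bond, which ends in a methylene carbon at C9 and leaves C6 with the ring and one hydrogen.

Both barriers count from the reactant at its lowest located minimum, at B3LYP-D3(BJ)/def2-SVP in the gas phase, with geometries and harmonic frequencies of that level; in this class one molecule passes through the saddle point. Vibrations keep half a quantum each even at absolute zero: the zero-point energy; its change on the way to the saddle point goes into the barrier. In electronic energy 23.1 kcal/mol, with zero-point energy 19.0 kcal/mol: this reaction's correction comes to -4.1 kcal/mol. 66 reactions of the class are counted: their median correction is -4.0 kcal/mol, and four of five run from -4.3 kcal/mol to -3.6 kcal/mol. A margin of 0.4 kcal/mol around the electronic barrier less 4.0 kcal/mol took in at least four in five of these reactions: keep it for a further reaction. Here: 23.1 kcal/mol less 4.0 kcal/mol leaves 19.1 kcal/mol, against 19.0 kcal/mol computed: 0.1 kcal/mol apart, inside the margin. B3LYP-D3(BJ)/def2-SVP puts this step's electronic barrier too low: on the same geometries ωB97M-V/def2-TZVP gives 33.8 kcal/mol.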